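Bonds to make and break in `C[N-:2][N+:1]#[C:4]c1ccc(F)cc1.N#C[C:7](C#N)=[CH2:3]>>C[N:2]1[N:1]=[C:4](c2ccc(F)cc2)[CH2:3][C:7]1(C#N)C#N`: C4-C3 and N2-C7 form, C3-C7 drops to a single bond, and C4-N1, drawn triple on the left, ends up drawn double. As drawn, from left to right, this step is a 1,3-dipolar cycloaddition of a nitrile imine to an alkene.

Take the nitrile imine, `C[N-:2][N+:1]#[C:4]c1ccc(F)cc1`. It is an open chain running C4, N1, N2. C4 carries a phenyl ring with a fluorine para to the point of attachment, and its other bond is the triple one to N1. N1 has the formal plus charge and bears nothing beyond its two neighbours. N2 has the formal minus charge and carries a methyl group. That makes two formal charges on neighbouring nitrogens, and the molecule is neutral overall.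

The alkene, `N#C[C:7](C#N)=[CH2:3]`, is a two-carbon unit with C3-C7 as its double bond. C3 is a plain methylene end with two hydrogens; C7 carries two cyano groups and no hydrogen.

Note the pairing as drawn, end to end: C4 goes onto the methylene end C3, and N2, the methyl-bearing nitrogen, goes onto C7, the carbon with both cyano groups. The chain's two ends are the atoms that get new partners; N1, in the middle, gets none.

New in `C[N:2]1[N:1]=[C:4](c2ccc(F)cc2)[CH2:3][C:7]1(C#N)C#N` is a five-membered ring of N2, N1, C4, C3 and C7, with both formal charges gone. N2 bears the methyl group, C4 the fluorophenyl ring and a double bond to N1, C3 two hydrogens, and C7 both cyano groups.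

Geometries from B3LYP-D3(BJ)/def2-SVP; on them electronic energies in the gas phase, barriers from the complex of the two partners. Counted from the separated molecules this step's barrier at M06-2X/def2-TZVP is negative, -5.5 kcal/mol: the two first bind to a complex 6.8 kcal/mol below them, and the saddle point still lies below where they started; so the barriers here count from that complex. 1.3 kcal/mol at M06-2X/def2-TZVP, 1.5 kcal/mol at ωB97M-V/def2-TZVP: this step's barrier moves by +0.2 kcal/mol between the two. Over 285 steps of the class, computed alike, that change has a median of -1.0 kcal/mol; its middle eight tenths run from -1.4 kcal/mol to -0.5 kcal/mol: this step lies over the upper end of that span. A next step of this class computed alike: its barrier at M06-2X/def2-TZVP plus the class's median, give or take 0.5 kcal/mol, is what to expect at ωB97M-V/def2-TZVP: it held in eight of ten or more of these steps. On this step itself 1.3 kcal/mol with the median added gives 0.3 kcal/mol, 1.2 kcal/mol from the 1.5 kcal/mol at ωB97M-V/def2-TZVP: outside that allowance; with nothing added the two barriers lie 0.2 kcal/mol apart; this step is itself among the 285 steps counted.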